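`C[S@@:4](=[O:8])[CH2:5][CH2:9]c1ccco1`

H9-O8 has to be made, and H9-C9 and C5-S4 have to be broken, in `C[S@@:4](=[O:8])[CH2:5][CH2:9]c1ccco1>>C[S:4][OH:8].c1coc([CH:9]=[CH2:5])c1`. As drawn, from left to right, this step is a sulfoxide syn elimination.

What is the starting molecule? It is a single sulfoxide. S4 carries a methyl group, the oxygen O8 by a double bond as drawn, and the methylene carbon C5, and the drawing fixes the configuration at this sulfur. C5 is joined to C9, a second methylene carbon. C9 carries H9, one further hydrogen, and a furan ring, attached through the ring carbon next to the ring oxygen.

Where does the hydrogen go? It moves from carbon to oxygen, from C9 to O8. Read along the reactant, the atoms run O8, S4, C5, C9, H9, and the two ends of this chain are the partners of the new bond.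

What happens to the furan ring? The ring has five members, four carbons and one oxygen. None of the bonds that change lies inside it, and it stands in the product as it stands in the reactant.

What comes out? The one molecule gives two. C9-C5 rises to a double bond, so a vinyl group now stands on the furan ring, with one hydrogen on C9 and two on C5. The other product is methanesulfenic acid: S4 keeps its methyl group and now bears O8 by a single bond, and O8 bears the former H9.

Barriers from the reactant at its lowest located minimum, in electronic energy, in the gas phase, on geometries optimised at B3LYP-D3(BJ)/def2-SVP.

This step's barrier is 20.0 kcal/mol at B3LYP/def2-SVP and 19.3 kcal/mol at B3LYP-D3(BJ)/def2-SVP: it moves by -0.7 kcal/mol. Eight of ten of the 48 steps of its class computed alike show a move between -0.3 kcal/mol and +1.4 kcal/mol, with a median of +0.7 kcal/mol: this step lies under the lower end of that span. For a next step of this class computed alike: add the class's median to the barrier at B3LYP/def2-SVP and allow for 1.0 kcal/mol: in eight of ten or more of these steps the sum lay that near the barrier at B3LYP-D3(BJ)/def2-SVP. This step's own sum, 20.7 kcal/mol, misses its barrier at B3LYP-D3(BJ)/def2-SVP by 1.4 kcal/mol: more than the allowance; taken as it is, the barrier at B3LYP/def2-SVP misses that at B3LYP-D3(BJ)/def2-SVP by 0.7 kcal/mol; this step is one of the 48 steps counted. A basis as small as def2-SVP describes oxidised sulfur poorly. This step's barrier is better taken from ωB97M-V/def2-TZVP, which on the same geometries gives 32.0 kcal/mol.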